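Let us put the reaction on the board, the ethyl member as drawn: `[Cl-:2].C[CH2:1][N+:6](C)(C)C>>C[CH2:1][Cl:2].C[N:6](C)C`. Two ions stand on the left, the chloride Cl2 and the ammonium ion `C[CH2:1][N+:6](C)(C)C`. C1 is a methylene carbon. N6 sits on it, carrying three methyl groups and the formal positive charge, and on its other side C1 has a methyl group. Cl2-C1 forms and C1-N6 breaks in the same step, and on the right we find two neutral molecules, `CCCl` and the amine `CN(C)C`.

Now we make one change and redraw: `[Cl-:2].C#C[CH2:1][N+:6](C)(C)C>>C#C[CH2:1][Cl:2].C[N:6](C)C`. The group on N6 is propargyl, `C#C[CH2:1][N+:6](C)(C)C`, where it was ethyl. C1 stays a methylene carbon, and the change sits next to it: the neighbour of C1 is now an alkyne carbon, part of an ethynyl group, where the ethyl member has a methyl group. N6, its three methyl groups and the chloride stay as they were.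

What should this do? The forecaster pictured C1 as roughly trigonal at the transition state. It reasoned that a p-type orbital on C1 would lie parallel to one of the pi systems of the alkyne. The forecaster expected charge at the transition state to delocalize over the ethynyl group. It argued that the methyl group of the ethyl member should do nothing of the kind. The forecaster thought the alkyne would also make C1 slightly more electrophilic toward chloride. The forecaster judged that a cationic leaving group should leave the transition state roughly neutral overall, and it expected a moderate effect. The forecaster expected the propargyl member to have the lower barrier and guessed a definite gap between the two.

Now the energies: the level is ωB97M-V/def2-TZVP//B3LYP-D3(BJ)/ma-def2-SVP (with p functions on hydrogen) in a conductor-like polarizable continuum model of acetonitrile, the energies are given in electronic energy and a barrier is counted from the separated molecules, unless something else is named; the geometries were optimised in that medium too. The blind forecast that the propargyl member would have the lower barrier holds: the barrier in electronic energy above the separated molecules at ωB97M-V/def2-TZVP//B3LYP-D3(BJ)/ma-def2-SVP (with p functions on hydrogen) in a conductor-like polarizable continuum model of acetonitrile for the propargyl member, 31.7 kcal/mol, is lower than that for the ethyl member, 34.1 kcal/mol. As for the size of the gap, the blind forecast of 4.0 kcal/mol for the gap by which the propargyl member would lie below the other, both barriers taken in electronic energy above the separated molecules at ωB97M-V/def2-TZVP//B3LYP-D3(BJ)/ma-def2-SVP (with p functions on hydrogen) in a conductor-like polarizable continuum model of acetonitrile, came out 1.6 kcal/mol too large, which counts as a hit. In the calculation, with the ethynyl group beside C1, the barrier in electronic energy above the separated molecules at ωB97M-V/def2-TZVP//B3LYP-D3(BJ)/ma-def2-SVP (with p functions on hydrogen) in a conductor-like polarizable continuum model of acetonitrile of the propargyl member lies 2.4 kcal/mol below that of the ethyl member. A second pair of barriers stands beside these: the barrier in electronic energy above the separated molecules at B3LYP-D3(BJ)/ma-def2-SVP (with p functions on hydrogen) in a conductor-like polarizable continuum model of acetonitrile for the propargyl member, 30.6 kcal/mol, is lower than that for the ethyl member, 34.6 kcal/mol.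

Now we go to the two transition states and set them side by side. Charges are IAO charges and bond orders are Wiberg bond orders in the IAO basis, at B3LYP-D3(BJ)/ma-def2-SVP (with p functions on hydrogen). The changed group sits on C1. We ask how far Cl2-C1 has come, how far C1-N6 has come, and what N6 carries. In the optimised structures, the two members are about the same in the share of its change in bond order that Cl2-C1 has made, the share of its change in bond order that C1-N6 has made and the charge on N6, all at the transition state. As for the position along the path, the transition state is late in both members. For the step as a whole, the reaction energy in electronic energy between the separate, relaxed molecules of the two sides at ωB97M-V/def2-TZVP//B3LYP-D3(BJ)/ma-def2-SVP (with p functions on hydrogen) in a conductor-like polarizable continuum model of acetonitrile for the ethyl member, 19.6 kcal/mol, and that for the propargyl member, 19.7 kcal/mol, are about the same.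

That leaves Cl2 and C1 themselves, the two ends of the new bond. We start at the incoming chloride. In the calculation, the charge on Cl2 at the transition state of the ethyl member, -0.61 e, is more negative than that at the transition state of the propargyl member, -0.55 e. Moving one atom along, the charge on C1 at the transition state of the propargyl member, -0.12 e, is more negative than that at the transition state of the ethyl member, -0.06 e.

Which of these charges at the transition state goes with the lower barrier in this pair?

In this pair the lower barrier in electronic energy above the separated molecules at ωB97M-V/def2-TZVP//B3LYP-D3(BJ)/ma-def2-SVP (with p functions on hydrogen) in a conductor-like polarizable continuum model of acetonitrile goes with the more negative charge on C1 at the transition state.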